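What has to happen in this step, and what margin do I keep on a further step of its kind?

Start from the drawing, `C/[N+:3]([CH2-:1])=[CH:7]/[C:10](C)=[O:4].FC(F)(F)[C:9]#[CH:8]>>C[N:3]1[CH2:1][C:9](C(F)(F)F)=[CH:8][C@@H:7]1[C:10](C)=[O:4]`: the bonds to be made are C7-C8 and C1-C9, and no bond is gone on the product side.

As drawn, from left to right, this step is a 1,3-dipolar cycloaddition of an azomethine ylide to an alkyne.

The left side holds two molecules. The ylide is a chain of C1, N3 and C7: C1 is a methylene end with a formal negative charge, N3 has a formal positive charge and a methyl group, and C7 carries one hydrogen and is joined to N3 by a double bond. C7 also bears an acetyl group, whose carbonyl is C10-O4. The alkyne is a terminal one, with a hydrogen on C8 and a trifluoromethyl group on C9.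

The right side holds one uncharged molecule, with a ring of five atoms: N3, C1, C9, C8 and C7. The triple bond C8-C9 is a double bond there, and the double bond at N3 has become a single bond. C7 is now a stereocentre, with N3, C8, the acetyl group and a hydrogen on it.

The two levels differ in how the energy is computed, not in the structures: the geometries are those of B3LYP-D3(BJ)/def2-SVP; all energies are electronic energies in the gas phase; each reaction energy is taken between the separate, relaxed molecules of the two sides.

The reaction energy of this step is -76.0 kcal/mol at B3LYP-D3(BJ)/def2-SVP, -68.4 kcal/mol at B3LYP-D3(BJ)/def2-TZVP; that is a shift of +7.6 kcal/mol.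

For this class (482 counted steps), the same change of level shifts the reaction energy by +7.2 kcal/mol in the median, by +5.8 kcal/mol to +8.2 kcal/mol in eight of ten; this step, one of those counted, lies inside that span.

As to a further step of the class, the class's rule gives that step's reaction energy at B3LYP-D3(BJ)/def2-TZVP as the one at B3LYP-D3(BJ)/def2-SVP plus 7.2 kcal/mol, allowing 1.4 kcal/mol, that span's farthest reach from its median; such a margin covers the move from one level to the other and says nothing of the error left at the second.

For this step the rule yields -76.0 kcal/mol plus 7.2 kcal/mol, that is -68.8 kcal/mol, against -68.4 kcal/mol at B3LYP-D3(BJ)/def2-TZVP, 0.4 kcal/mol away, inside the margin.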